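I read the bonds off `N1(C[C@H](c2ccc(C[N:5](C)CC(C)C)cc2)CCC1)C.[CH3:6][Br:3]>>C1[C@@H](c2ccc(cc2)C[N+:5](C)(CC(C)C)[CH3:6])CN(CC1)C.[Br-:3]`: N5-C6 forms and C6-Br3 breaks. The step is an SN2 attack on an alkyl halide by a tertiary amine. In the reactant N5 carries three carbon groups. In the product it carries four and bears a positive formal charge, and Br3 stands alone as bromide. The nitrogen in the six-membered ring keeps its bonds on both sides. That much I can read from the drawing alone. Now the open questions. How high is the saddle point? Is that height one number or several? And what does each number count from? I fix my convention: the scale is gas-phase electronic energy, from the separate molecules, if nothing else is said. The coordinates and energies stem from OrbMol v2, which is a neural network potential. I take the plain figure first: the saddle point carries a 24.4 kcal/mol barrier, in electronic energy, above the separated molecules. The path was followed from a single initial conformer.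

Next I change the kind of energy. I move directly to free energy. The treatment of low modes after Grimme gives each vibration an entropy between that of a harmonic oscillator and that of a free rotor, the softer vibrations sitting closer to the rotor, while zero-point energy and enthalpy stay harmonic. I write the shift down: the barrier measured from the separated molecules grows by 14.1 kcal/mol once free energy (low modes treated after Grimme, at 298 K and 1 atm) takes the place of electronic energy. The saddle point now carries a 38.5 kcal/mol barrier, in free energy, above the isolated molecules.

I am done with the kind. Now the zero of the count. The substrate and the bromomethane can stand apart, or they can lie together in a minimum of their own. I take that second zero as well. Back in electronic energy, the saddle point carries a 27.3 kcal/mol barrier, in electronic energy, above the two partners' complex. I note the gap between the zeros: counting from the complex of both partners instead of the separated molecules puts 2.9 kcal/mol on the electronic barrier. In free energy, the saddle point carries a 31.0 kcal/mol barrier, in free energy, above the two partners' complex. The potential was built to copy ωB97M-V with def2-TZVPD.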